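Let us start with what we can draw on the board. Here is one of the two reactions: `CO[c:4]1o[cH:6][cH:9][cH:2]1.C1COC([CH:1]=[O:7])O1>>CO[C@:4]12O[C@H:6]([CH:9]=[CH:2]1)[C@H:1](C1OCCO1)[O:7]2`. The furan carries its methoxy group on C4, and C4 and C6 are the two ring carbons joined to the ring oxygen. In the aldehyde `[O:7]=[CH:1]C1OCCO1`, C1 is the carbonyl carbon and O7 the carbonyl oxygen. Two bonds must form, C6-C1 and C4-O7. The other reaction uses the same furan with the aldehyde `[O:7]=[CH:1]C(F)F`. What we change is the group on C1, an atom that forms a new bond: a 1,3-dioxolan-2-yl group in one member, a difluoromethyl group in the other.

From these structures one would expect the barrier to depend on how strongly the group on C1 pulls electrons from that carbon. The forecaster reasoned that the two fluorines would pull hard and would lower the carbonyl's empty orbital. It reasoned that the oxygens of the 1,3-dioxolan-2-yl group would pull as well, but mistakenly thought they would give some density back to the carbonyl, when a saturated carbon keeps their lone pairs out of conjugation with it. The forecaster judged that this five-membered ring would also meet repulsion from the furan carbons C9 and C2. The forecaster expected the difluoromethyl member to have the lower barrier, and it guessed a definite size for the gap.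

We now need energies, and unless something else is named, barriers are counted from the separated molecules and given in electronic energy, in the gas phase, at ωB97M-V/def2-TZVP//B3LYP-D3(BJ)/def2-SVP. On the direction of the effect, the blind forecast that the difluoromethyl member would have the lower barrier holds: the barrier in electronic energy above the separated molecules at ωB97M-V/def2-TZVP//B3LYP-D3(BJ)/def2-SVP in the gas phase for the difluoromethyl member, 7.0 kcal/mol, is lower than that for the 1,3-dioxolan-2-yl member, 8.4 kcal/mol. The blind forecast of 3.0 kcal/mol for the gap by which the difluoromethyl member would lie below the other, both barriers taken in electronic energy above the separated molecules at ωB97M-V/def2-TZVP//B3LYP-D3(BJ)/def2-SVP in the gas phase, came out 1.6 kcal/mol too large, which counts as a hit. Read from one member to the other, the barrier in electronic energy above the separated molecules at ωB97M-V/def2-TZVP//B3LYP-D3(BJ)/def2-SVP in the gas phase of the 1,3-dioxolan-2-yl member lies 1.4 kcal/mol above that of the difluoromethyl member.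

Now we turn to the two transition states. The group stands on C1. The bond to ask about next is C6-C1, and then comes C4-O7. By bond order is meant the Wiberg bond order in the IAO basis, at B3LYP-D3(BJ)/def2-SVP. We put these two bonds beside each other in each member. At the transition state of the difluoromethyl member, C6-C1 is further along than C4-O7. At the transition state of the 1,3-dioxolan-2-yl member, C6-C1 is further along than C4-O7. Now the two members side by side: the two members are about the same in the mean share of their change in bond order that the two forming bonds have made, the share of its change in bond order that C6-C1 has made, the share of its change in bond order that C4-O7 has made and the synchronicity, all at the transition state. As for the place on the path, the transition state is central in both members.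

We follow the drawing to the products. There C9-C2 rises to a double bond, C6-C9 drops to a single bond, C2-C4 drops to a single bond, and C1-O7 drops to a single bond. At the end of the path, in the calculation, the reaction energy in electronic energy between the separate, relaxed molecules of the two sides at ωB97M-V/def2-TZVP//B3LYP-D3(BJ)/def2-SVP in the gas phase for the difluoromethyl member, -12.2 kcal/mol, is lower than that for the 1,3-dioxolan-2-yl member, -10.0 kcal/mol. For our closing look we return to the barriers: the barrier in electronic energy above the separated molecules at B3LYP-D3(BJ)/def2-SVP in the gas phase for the difluoromethyl member, 4.1 kcal/mol, and that for the 1,3-dioxolan-2-yl member, 4.5 kcal/mol, are about the same.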